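Question: for the addition of `[O-:9][N+:6]#[C:7]C1CC1` to `CN(C)/[CH:3]=[CH:4]/C#N`, what does "the barrier" mean, and which numbers may carry that name?

Two bonds are made and none is broken outright. C7-C4 forms and O9-C3 forms, and these two links close the ring of the product `CN(C)[C@@H:3]1[O:9][N:6]=[C:7](C2CC2)[C@H:4]1C#N`. Within the partners, C7-N6 drops to a double bond and C4-C3 drops to a single bond. At the saddle point the reacting atoms C3, C4, C7, N6 and O9 make up a ring of five atoms. C7 carries the cyclopropyl group, C3 the dimethylamino group and C4 the cyano group.

All of this happens over one saddle point. How high does it stand, and above what? An answer needs a convention: what follows is electronic energy at ωB97M-V/def2-TZVP on geometries from B3LYP-D3(BJ)/def2-SVP in the gas phase wherever nothing else is named, with each barrier counted from the separated molecules. On these terms the calculation finds a barrier in electronic energy above the separated molecules at ωB97M-V/def2-TZVP//B3LYP-D3(BJ)/def2-SVP in the gas phase that comes to 10.1 kcal/mol.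

From where else can the count begin? The two partners form a complex on their way to the saddle point, and that complex is a starting point of its own. Counted from it, the same saddle point has a barrier in electronic energy above the complex of the two partners at ωB97M-V/def2-TZVP//B3LYP-D3(BJ)/def2-SVP in the gas phase that comes to 19.7 kcal/mol. How far apart do the two zeros lie at the level of the geometries? There, counted from the complex of the two partners the barrier in electronic energy at B3LYP-D3(BJ)/def2-SVP in the gas phase is 12.0 kcal/mol higher than counted from the separated molecules. The depth of the complex is no sharp number here: in a double-zeta basis close partners borrow each other's basis functions, and that lowers both the complex and the transition state by a few kcal/mol against the separated molecules.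

What do other levels make of the same geometries? Side by side, with the saddle point and the minima on both sides kept as optimised at B3LYP-D3(BJ)/def2-SVP, the barrier in electronic energy above the separated molecules in the gas phase comes to 6.6 kcal/mol at B3LYP-D3(BJ)/def2-SVP, 13.4 kcal/mol at M06-2X/def2-TZVP, 10.4 kcal/mol at ωB97X-D/6-311+G(d,p), 10.1 kcal/mol at ωB97X-D/def2-SVP and 10.1 kcal/mol at ωB97M-V/def2-TZVP. Each can also be stated as a shift against the level of the geometry. For one functional, going from B3LYP-D3(BJ)/def2-SVP to M06-2X/def2-TZVP//B3LYP-D3(BJ)/def2-SVP, in electronic energy in the gas phase, raises the barrier, counted from the separated molecules, by 6.9 kcal/mol. For another, going from B3LYP-D3(BJ)/def2-SVP to ωB97X-D/6-311+G(d,p)//B3LYP-D3(BJ)/def2-SVP, in electronic energy in the gas phase, raises the barrier, counted from the separated molecules, by 3.8 kcal/mol. With that functional in the other basis, going from B3LYP-D3(BJ)/def2-SVP to ωB97X-D/def2-SVP//B3LYP-D3(BJ)/def2-SVP, in electronic energy in the gas phase, raises the barrier, counted from the separated molecules, by 3.5 kcal/mol.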